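Start at the reactant end, with the molecule just as drawn: `CCCc1ccc[c:8]([N:3]=[N+:6]=[N-:2])[n:1]1`. It is a pyridine ring with two side groups, one on each carbon next to the ring nitrogen N1. One group is a propyl chain, and the drawing shows no change in it. The other is an azide group, tied to C8 through N3. Read along that group and the atoms run N3, N6, N2: N6 carries a formal plus charge and N2, at the outer end, a formal minus charge. N3 is tied to C8 by a single bond and to N6 by a double bond, and N2 is tied to N6 by a double bond. N1 and N2 share no bond at this end of the path.

The full step as drawn is `CCCc1ccc[c:8]([N:3]=[N+:6]=[N-:2])[n:1]1>>CCCc1ccc[c:8]2[n:3][n:6][n:2][n:1]12`.

The step drawn here, read from left to right, is an azide-tetrazole ring closure.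

Compare the two sides of the arrow and the new bond stands out: N1-N2 forms, so a ring closes. The product carries a five-membered ring of four nitrogens and one carbon, fused to the six-membered ring, and it shows no formal charges as drawn. Among the other bonds, C8-N3 and N6-N2 stand inside the new ring. What I want from the calculation is the height of the path and the place of its top.

The setting, unless another is named: electronic energy, B3LYP-D3(BJ)/def2-SVP, the gas phase, with a barrier measured from the minimum at the reactant end of the path. The bond orders are of Wiberg's kind, in the IAO basis and the charges are IAO charges.

The atoms to look at are N1 and N2. Once 2% of the stretch of the path in which the bonds change lies behind, the electronic energy at B3LYP-D3(BJ)/def2-SVP in the gas phase has come to 13.5 kcal/mol above the minimum at the reactant end of the path; N1-N2 measures 2.46 Å (bond order 0.09).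

Where does the transition state lie? The transition state lies at 46% of the stretch of the path in which the bonds change.

How high does it stand? The calculation gives a barrier of 19.4 kcal/mol above the minimum at the reactant end of the path, in electronic energy at B3LYP-D3(BJ)/def2-SVP in the gas phase. A second level of theory on that geometry comes out with a barrier of 19.2 kcal/mol above the minimum at the reactant end of the path, in electronic energy at ωB97M-V/def2-TZVP//B3LYP-D3(BJ)/def2-SVP in the gas phase.

How far has N1-N2 come at the transition state? At the transition state the forming bond stands at 35% of its change in bond order; under 40% counts as early and over 60% as late, so it is early; the per cent of the stretch measures something else, the place on the way. The path runs in one stage.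

Back to N1 and N2, on the product side of the transition state. Once 51% of the stretch of the path in which the bonds change lies behind, the electronic energy at B3LYP-D3(BJ)/def2-SVP in the gas phase has come to 19.3 kcal/mol above the minimum at the reactant end of the path; N1-N2 measures 1.96 Å (bond order 0.48).

At 51% of that stretch the path is not yet at its end: the energy there lies 19.7 kcal/mol above the minimum at the product end of the path. The step as a whole shows a reaction energy that comes to -0.4 kcal/mol between the minima at the two ends of the path, in electronic energy at B3LYP-D3(BJ)/def2-SVP in the gas phase.

At what point of the stretch has N1-N2 made half of its change? N1-N2 has made half of its change by 60% of the stretch of the path in which the bonds change.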